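Student: How high is the barrier of this step, and which number do I quote when one saddle point can carry several?

Tutor: Let us begin with the drawing, `COC(=O)[C:4](C(C)=O)=[N+:9]=[N-:3].C1COC([C:1]#[CH:5])O1>>COC(=O)[C@@:4]1(C(C)=O)[N:9]=[N:3][C:1](C2OCCO2)=[CH:5]1`. On the left, C4 carries two carbonyl groups, the methyl ester and the acetyl group, and it is bound to N9, with N3 at the end of the chain. N9 bears the formal positive charge and N3 the formal negative one. In the other partner, C1 carries a five-membered ring with two oxygens, and C5 is the bare alkyne end with its hydrogen.

The step drawn here, read from left to right, is a 1,3-dipolar cycloaddition of a diazo compound to an alkyne.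

The bonds C4-C5 and N3-C1 form, and a five-membered ring of C4, N9, N3, C1 and C5 closes. In the product, C4 is a ring carbon holding both carbonyl groups, the C4-N9 double bond has become single, and a double bond joins C1 and C5.

What would one predict from these structures alone? The forecaster reasoned that the two carbonyl groups on C4 would strongly stabilise the diazo unit. It reasoned that this stabilisation and the building of a quaternary carbon would push the barrier up. It expected an exothermic reaction from trading the triple bond and the diazo linkage for two strong sigma bonds and an internal double bond. It expected that gain to be trimmed by the lost stabilisation of the diazo unit.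

Now we can turn to the calculation. Unless something else is named, an energy here is an electronic energy at ωB97M-V/def2-TZVP on geometries from B3LYP-D3(BJ)/def2-SVP in the gas phase and a barrier is counted from the complex of the two partners. The saddle point on the way to the ring lies at a barrier of 28.7 kcal/mol above the complex of the two partners, in electronic energy at ωB97M-V/def2-TZVP//B3LYP-D3(BJ)/def2-SVP in the gas phase. The blind forecast of 21.0 kcal/mol for the barrier in electronic energy above the complex of the two partners at ωB97M-V/def2-TZVP//B3LYP-D3(BJ)/def2-SVP in the gas phase was 7.7 kcal/mol too low.

The same saddle point carries other figures once the method is changed. On the geometries optimised at B3LYP-D3(BJ)/def2-SVP, the saddle point's and those of the minima on both sides, the barrier in electronic energy above the complex of the two partners in the gas phase comes to 26.9 kcal/mol at B3LYP-D3(BJ)/def2-SVP, 26.9 kcal/mol at B3LYP-D3(BJ)/def2-TZVP, 24.7 kcal/mol at PBE0-D3(BJ)/def2-TZVP, 29.4 kcal/mol at ωB97X-D/def2-SVP and 28.7 kcal/mol at ωB97M-V/def2-TZVP. Each of these can be set beside the method that made the geometries. With the functional kept and the basis changed, set against B3LYP-D3(BJ)/def2-SVP, B3LYP-D3(BJ)/def2-TZVP//B3LYP-D3(BJ)/def2-SVP moves the barrier, counted from the complex of the two partners, by 0.0 kcal/mol: the two values count as about the same; both barriers are in electronic energy in the gas phase. With both changed, set against B3LYP-D3(BJ)/def2-SVP, PBE0-D3(BJ)/def2-TZVP//B3LYP-D3(BJ)/def2-SVP lowers the barrier, counted from the complex of the two partners, by 2.2 kcal/mol; both barriers are in electronic energy in the gas phase. With the basis kept and the functional changed, set against B3LYP-D3(BJ)/def2-SVP, ωB97X-D/def2-SVP//B3LYP-D3(BJ)/def2-SVP raises the barrier, counted from the complex of the two partners, by 2.5 kcal/mol; both barriers are in electronic energy in the gas phase.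

The surrounding medium comes next. For acetonitrile, the barrier, counted from the complex of the two partners, moves by 0.9 kcal/mol on the way from the gas phase into a conductor-like polarizable continuum model of acetonitrile, at B3LYP-D3(BJ)/def2-SVP, in electronic energy: the two values count as about the same. Staying with acetonitrile, the barrier, counted from the complex of the two partners, falls by 1.1 kcal/mol on the way from the gas phase into the SMD (solvation model based on density) continuum model of acetonitrile, at B3LYP-D3(BJ)/def2-SVP, in electronic energy. For toluene, the barrier, counted from the complex of the two partners, moves by 0.5 kcal/mol on the way from the gas phase into a conductor-like polarizable continuum model of toluene, at B3LYP-D3(BJ)/def2-SVP, in electronic energy: the two values count as about the same. Staying with toluene, the barrier, counted from the complex of the two partners, moves by 0.6 kcal/mol on the way from the gas phase into the SMD (solvation model based on density) continuum model of toluene, at B3LYP-D3(BJ)/def2-SVP, in electronic energy: the two values count as about the same.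

That leaves the question of where the step leads. The closed ring comes with a reaction energy that comes to -27.0 kcal/mol between the minima at the two ends of the path, in electronic energy at B3LYP-D3(BJ)/def2-SVP in the gas phase. The same ring shows a reaction energy that comes to -31.4 kcal/mol between the minima at the two ends of the path, in electronic energy at ωB97M-V/def2-TZVP//B3LYP-D3(BJ)/def2-SVP in the gas phase. The blind forecast of -36.0 kcal/mol for the reaction energy in electronic energy between the minima at the two ends of the path at ωB97M-V/def2-TZVP//B3LYP-D3(BJ)/def2-SVP in the gas phase was 4.6 kcal/mol too low.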